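The forecaster had the drawing and nothing more: the two structures, the bonds that change, the level and the medium. It could not see any energy, length, charge or orbital of the calculation. The step it was shown is `[CH2:3]=[NH+:5][CH2-:9].N#CC[CH:6]=[CH2:4]>>N#CC[C@H:6]1[CH2:9][NH:5][CH2:3][CH2:4]1`. As drawn, from left to right, this step is a 1,3-dipolar cycloaddition of an azomethine ylide to an alkene. Partner A is `[CH2:3]=[NH+:5][CH2-:9]`, which bears C3, N5 and C9, and partner B is `[CH2:4]=[CH:6]CC#N`, which bears C4 and C6. Anyone can read the main changes off the drawing. C3-C4 and C9-C6 form, C3-N5 drops to a single bond, and C4-C6 drops to a single bond. Partner A bears a formal plus charge on N5 and a formal minus charge on C9. In partner B, C4 is the terminal carbon of the alkene and C6 is the carbon that bears the cyanomethyl group. The product is a ring of five atoms: C3, N5, C9, C6 and C4.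

The forecaster reasoned that partner A carried no group to steady it and should be a very reactive dipole. It reasoned that the cyano group stood one saturated carbon away from the double bond and could pull on the alkene only mildly. The barrier would then sit above that of a properly activated alkene. The forecaster reasoned that two molecules coming together lose freedom, and that this should add to the barrier in free energy. Turning to the new bonds, the forecaster reasoned that C4 stood open at the end of the alkene, so C3-C4 should be the shorter bond. It reasoned that the cyanomethyl group on C6 would get in the way of the approaching dipole, so C9-C6 should be the longer bond. The forecaster concluded that so reactive a dipole and so large a release of energy should bring the transition state early, with both new bonds still long.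

The first question at the bench is how high the climb is. Here the level is ωB97M-V/def2-TZVP//B3LYP-D3(BJ)/def2-SVP in the gas phase, energies are told in free energy (harmonic, 1 M) and a barrier is measured from the separated molecules, save where something else is named. The calculation puts the step at a 7.5 kcal/mol barrier above the separated molecules, in free energy (harmonic, 1 M) at ωB97M-V/def2-TZVP//B3LYP-D3(BJ)/def2-SVP in the gas phase. The blind forecast of 21.0 kcal/mol for the barrier in free energy (harmonic, 1 M) above the separated molecules at ωB97M-V/def2-TZVP//B3LYP-D3(BJ)/def2-SVP in the gas phase turned out 13.5 kcal/mol too high. On the far side of the climb comes a reaction energy of -57.7 kcal/mol between the separate, relaxed molecules of the two sides, in free energy (harmonic, 1 M) at ωB97M-V/def2-TZVP//B3LYP-D3(BJ)/def2-SVP in the gas phase. From partners to ring, the path runs in one stage.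

What does the climb consist of? The cost of reshaping each partner comes first, and the electronic distortion energy of partner A at B3LYP-D3(BJ)/def2-SVP in the gas phase, 5.4 kcal/mol, and that of partner B, 5.7 kcal/mol, are about the same. Against that cost stands an electronic interaction energy of -18.6 kcal/mol between the two distorted partners at the transition state at B3LYP-D3(BJ)/def2-SVP in the gas phase. Between the frontier orbitals of the two molecules, the gap from the HOMO of partner A to the LUMO of partner B at B3LYP-D3(BJ)/def2-SVP, 4.1 eV, is smaller than the gap from the HOMO of partner B to the LUMO of partner A at B3LYP-D3(BJ)/def2-SVP, 7.8 eV.

Now the geometry of the saddle point, where the new bonds are still being made. The optimised structure has C3-C4 at 2.48 Å at the transition state. The forecast of 2.22 Å for C3-C4 turned out 0.26 Å too short. The second new bond appears with C9-C6 at 2.54 Å. The forecast of 2.38 Å for C9-C6 turned out 0.16 Å too short. For scale, the calculation has C3-C4 at 1.55 Å at the product end of the path and C9-C6 at 1.56 Å.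

Lengths alone tell a chemist only part of what is happening, so the electrons come next. By bond order is meant the Wiberg bond order in the IAO basis, by charge the IAO charge, at B3LYP-D3(BJ)/def2-SVP. For the two new bonds, the bond order of C3-C4 at the transition state, 0.26, and that of C9-C6, 0.23, are about the same. The bonds inside the partners show a C3-N5 bond order of 1.37 at the transition state, an N5-C9 bond order of 1.35 and a C4-C6 bond order of 1.69. Between the molecules, partner A has given up 0.15 e of charge at the transition state, and partner B has taken up 0.15 e of charge at the transition state. On average the two forming bonds stand at 19% of their change in bond order at the transition state. On the look of the saddle point, the blind forecast that the transition state would be early holds: the transition state is early.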